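`CC(C)(C)[C:2](/[CH:3]=[CH:5]\[CH3:7])=[O:8]`

I read the drawing atom by atom. C2 carries a tert-butyl group and the carbonyl oxygen O8, and it is joined to C3. C3 and C5 are the two alkene carbons, each with one hydrogen. C7 is the methyl carbon on C5, and it carries H7. C7 and C2 stand cis across C5-C3. So H7 and O8 lie at the two ends of one chain: C7, C5, C3, C2, O8.

Here is the reaction as drawn: `CC(C)(C)[C:2](/[CH:3]=[CH:5]\[CH3:7])=[O:8]>>CC(C)(C)/[C:2](=[CH:3]/[CH:5]=[CH2:7])[OH:8]`.

As drawn, from left to right, this step is a [1,5] sigmatropic shift of hydrogen from a methyl group, cis to the carbonyl group, to the oxygen of an enone or enal, giving a dienol.

I commit to the drawn changes. H7-O8 forms and H7-C7 breaks. C7-C5 rises to a double bond. C3-C2 rises to a double bond. C5-C3 drops to a single bond. C2-O8 drops to a single bond. No atom other than H7 changes partners, and no second molecule takes part.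

From the structures one would expect H7 to reach O8 through a cyclic arrangement of atoms. The forecaster pictured a concerted shift with H7 shared between C7 and O8 and no intermediate. A single stage should then appear, with the two bond changes expected to run together. The forecaster argued that a ketone should lie below its enol even with the added conjugation. A step that climbs should place the transition state nearer the product, so it expected a late transition state. The forecaster reasoned that a carbon-hydrogen bond would have to break here without charge stabilization. It guessed a figure for the barrier on that ground.

Now I walk the path. I need an energy scale. Unless something else is named, barriers are counted from the minimum at the reactant end of the path and given in electronic energy, in the gas phase, at B3LYP-D3(BJ)/def2-SVP. I need a measure for the bonds as well. The bond orders are of Wiberg's kind, in the IAO basis.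

The atoms to watch are H7, C7 and O8. 7% into the stretch of the path in which the bonds change, the electronic energy at B3LYP-D3(BJ)/def2-SVP in the gas phase stands at 10.5 kcal/mol above the minimum at the reactant end of the path; H7-O8 is 1.77 Å long (bond order 0.06), H7-C7 is 1.10 Å long (0.87).

Where does the transition state lie? The transition state lies at 43% of the stretch of the path in which the bonds change. The blind forecast that the transition state would be late does not hold: judged by how far the bond changes have come at the transition state, 53% on average (under 40% early, over 60% late), the transition state is central; the per cent of the stretch says where it lies on the way, which is another measure.

How high is the saddle? The climb comes out as a barrier of 30.8 kcal/mol above the minimum at the reactant end of the path, in electronic energy at ωB97M-V/def2-TZVP//B3LYP-D3(BJ)/def2-SVP in the gas phase. The path's own figure is a barrier of 27.7 kcal/mol above the minimum at the reactant end of the path, in electronic energy at B3LYP-D3(BJ)/def2-SVP in the gas phase. The blind forecast of 34.0 kcal/mol for the barrier in electronic energy above the minimum at the reactant end of the path at B3LYP-D3(BJ)/def2-SVP in the gas phase was 6.3 kcal/mol too high.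

What is the sequence at H7? H7-C7 is half changed at 41% of the stretch of the path in which the bonds change, and H7-O8 is half changed at 43% of that stretch. At the transition state, H7-C7 and H7-O8 are about equally far along. The blind forecast that the two bonds would change together along the path is left without a verdict here.

And the shape of the profile? The forecast that the path would run in one stage holds: the path has a single stage.

I cross the saddle and look at H7 once more, between O8 and C7. 97% into the stretch of the path in which the bonds change, the electronic energy at B3LYP-D3(BJ)/def2-SVP in the gas phase stands at 14.2 kcal/mol above the minimum at the reactant end of the path; H7-O8 is 0.98 Å long (bond order 0.77), H7-C7 is 1.88 Å long (0.07). From the point at 97% of that stretch the energy has 3.9 kcal/mol yet to fall to the minimum at the product end of the path. The calculation gives a 10.3 kcal/mol reaction energy between the minima at the two ends of the path, in electronic energy at B3LYP-D3(BJ)/def2-SVP in the gas phase.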